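A: Start with the open chain, `C[C:4](=[N:2]/N)/[C:3](N)=[CH:9]/C`. N2 carries an amino group and is doubly bonded to C4. C4 bears a methyl group and is joined to C3. C3 bears an amino group and is doubly bonded to C9, which has a methyl group and one hydrogen.

B: And the product?

A: `C[C:4]1=[C:3](N)[C@@H:9](C)[N:2]1N`, a ring of four atoms as drawn. C9-N2 forms. C4-N2 drops to a single bond, C3-C9 drops to a single bond, and C4-C3 rises to a double bond. C9 ends up as a stereocentre.

B: What would one say from the structures alone?

A: The forecaster reasoned that four pi electrons close at the chain ends in one coupled motion of twisting and bond making. It expected no intermediate and no shoulder, so the path should run in one stage. The forecaster argued that the small ring should lie above the open chain in energy, and that the climb would have to include that difference. It thought that both amino groups push electron density toward the two ends, so that no polar help should come across the new bond. The forecaster also pictured N2 rotating out of conjugation with its amino neighbour at a cost. From the costly product it inferred that the transition state should look like the ring, and it guessed a late one.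

B: Then let us walk along. Conventions, please.

A: For everything that comes, the level is B3LYP-D3(BJ)/def2-SVP in the gas phase and the energies are given in electronic energy, unless something else is named; a barrier is counted from the minimum at the reactant end of the path. Also, the bond orders are of Wiberg's kind, in the IAO basis and the charges are IAO charges.

B: Where do C9 and N2 stand at the start of the stretch?

A: In the calculation, at 2% of the stretch of the path in which the bonds change the electronic energy at B3LYP-D3(BJ)/def2-SVP in the gas phase is 38.2 kcal/mol above the minimum at the reactant end of the path, with C9-N2 at 2.65 Å (bond order 0.10).

B: How high is the top?

A: The summit of the path corresponds to a barrier in electronic energy above the minimum at the reactant end of the path at B3LYP-D3(BJ)/def2-SVP in the gas phase that comes to 61.2 kcal/mol. A single-point energy on the same geometries yields a barrier in electronic energy above the minimum at the reactant end of the path at ωB97M-V/def2-TZVP//B3LYP-D3(BJ)/def2-SVP in the gas phase that comes to 63.7 kcal/mol.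

B: And against the estimate made in advance?

A: The blind forecast of 42.0 kcal/mol for the barrier in electronic energy above the minimum at the reactant end of the path at B3LYP-D3(BJ)/def2-SVP in the gas phase was 19.2 kcal/mol too low.

B: Where along the stretch does that summit sit?

A: Computed, the transition state comes at 53% of the stretch of the path in which the bonds change. On its position, the blind forecast that the transition state would be late does not hold: judged by how far the bond changes have come, the transition state is central.

B: Now look at the C9-N2 contact beyond the summit, on the product side.

A: There, at 76% of the stretch of the path in which the bonds change the electronic energy at B3LYP-D3(BJ)/def2-SVP in the gas phase is 53.5 kcal/mol above the minimum at the reactant end of the path, with C9-N2 at 1.96 Å (bond order 0.75).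

B: That leaves the course of the bond changes.

A: As to the number of stages: the blind forecast that the path would run in one stage holds: along the path the bonds change in one stage.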